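What has to happen in `C[CH:9]=[O:8].OO[CH:2](O)[OH:1]>>OO[C:2](O)=[O:1].C[CH2:9][OH:8]`, and how far does the barrier of this step shift between two kinds of calculation?

C9-H2 and O8-H1 have to be made, and H2-C2 and H1-O1 have to be broken. What changes in this step is this: a carbon-hydrogen bond forms, a hydrogen-oxygen bond forms, a carbon-hydrogen bond breaks, a hydrogen-oxygen bond breaks, a carbon-oxygen single bond becomes a double bond and a carbon-oxygen double bond becomes a single bond; the class of this step holds steps that start from two molecules, taken from a public data set and computed anew, that share one pattern of such changes with it. For the class it counts which bonds change and which of them share an atom, nothing else in the molecules; no member has more than 9 non-hydrogen atoms.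

One molecule is acetaldehyde: C9 carries a methyl group and one hydrogen of its own beside its double bond to O8. The other molecule has a single carbon, C2, which carries H2, the hydroxy oxygen O1 with its hydrogen H1, a second hydroxy group and a hydroperoxy group. Both hydrogens that change partners therefore start on this one molecule, H2 directly on C2 and H1 on O1. C2-O1 rises to a double bond, and C9-O8 drops to a single bond. At the saddle point the reacting atoms C9, H2, C2, O1, H1 and O8 form a ring of six atoms. In the products, C9 bears a second hydrogen and O8 a hydrogen as the hydroxy group of ethanol, while C2 bears no hydrogen: its substituents are the doubly bonded O1, a hydroxy group and a hydroperoxy group.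

Gas phase, electronic energies, barriers from the separated molecules; the geometries come from B3LYP-D3(BJ)/def2-SVP. From B3LYP/def2-SVP to B3LYP-D3(BJ)/def2-SVP this step's barrier goes from 22.4 kcal/mol to 18.3 kcal/mol: by -4.1 kcal/mol. Over 30 steps of the class, computed alike, that change has a median of -4.2 kcal/mol; its middle eight tenths run from -5.1 kcal/mol to -3.3 kcal/mol: this step lies inside that span. The barrier at B3LYP-D3(BJ)/def2-SVP of a next step computed alike is estimated by its barrier at B3LYP/def2-SVP with the class's median added, give or take 0.9 kcal/mol: of the steps counted, eight of ten or more bear that out. This step's own barriers, 22.4 kcal/mol at B3LYP/def2-SVP and 18.3 kcal/mol at B3LYP-D3(BJ)/def2-SVP, differ by 4.1 kcal/mol; adding the median gives 18.2 kcal/mol and leaves 0.1 kcal/mol: within the allowance. This step is one of the 30 steps counted.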